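Two bonds have to break and two have to become double bonds, and all four are in the ring on the left of `C[C:7]1(C)[C:8](=O)[O:2][C@H:3]1C1CCC1>>C[C:7](C)=[CH:3]C1CCC1.O=[C:8]=[O:2]`. C7-C8 breaks and C3-O2 breaks. C7-C3 rises to a double bond and O2-C8 rises to a double bond. Take the starting material atom by atom. `C[C:7]1(C)[C:8](=O)[O:2][C@H:3]1C1CCC1` is a lactone with a four-membered ring: C8 is the carbonyl carbon, O2 is the ring oxygen bonded to it, C3 is the ring carbon on that oxygen, and C7 is the ring carbon between C3 and C8. C7 carries two methyl groups, and C3 carries one hydrogen and a cyclobutyl group. C3 is also the one stereocentre as drawn; on the right it is an alkene carbon and the stereocentre is gone.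

With C7-C8 and C3-O2 broken, the ring comes apart into two fragments. One fragment holds C8, O2 and the carbonyl oxygen, and that is carbon dioxide, `O=C=O`. The other holds C7 and C3 with everything they carry, and that is the alkene `CC(C)=CC1CCC1`, with two methyl groups at one end and the hydrogen and the cyclobutyl group at the other. No bond in the methyl groups or in the cyclobutyl ring changes. No reagent stands in the equation, and every atom of the lactone reappears on the right. For a synthetic chemist this is a route to a trisubstituted alkene with carbon dioxide as the by-product. The step is written with one transition state between the lactone and the two products. The practical question is how high that transition state stands above the lactone.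

Energies are electronic, at B3LYP-D3(BJ)/def2-SVP; the barrier is counted from the minimum at the reactant end of the path; each number in a solvent rests on single points at the gas-phase geometries and is set against the gas phase; 0.5 kcal/mol or less counts as about the same. For this ring cleavage the calculation finds a barrier of 35.5 kcal/mol in the gas phase. Acetonitrile lowers the barrier by 3.3 kcal/mol in the conductor-like model and lowers it by 2.8 kcal/mol in SMD. Toluene lowers the barrier by 1.7 kcal/mol in the conductor-like model and lowers it by 1.1 kcal/mol in SMD. Of the two solvents in the conductor-like model, acetonitrile gives the lower barrier, by 1.6 kcal/mol. Charges are IAO charges. The labelled atoms are the four ring atoms of the lactone as drawn, C7, C8, O2 and C3, and the bonds that change at them are C7-C8 and C3-O2, which break, and C7-C3 and O2-C8, which rise to double bonds. At the transition state the labelled atoms bear 0.24 e more charge, signs aside, than at the reactant end of the path. Of every 100 steps computed alike whose labelled atoms bear over 0.10 e more charge, signs aside, at the transition state, acetonitrile in the conductor-like model lowers the barrier in 64, leaves it about the same in 20 and raises it in 16: this step is one of the 64 with the lower barrier; in SMD acetonitrile lowers this step's barrier.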